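How high is the barrier for `c1coc(-c2c[cH:2][cH:3][cH:8][c:10]2[O:11][CH2:9][CH:7]=[CH2:6])c1>>C1=C(c2ccco2)[C:10](=[O:11])[C@H:8]([CH2:6][CH:7]=[CH2:9])[CH:3]=[CH:2]1`, and how far does that number differ from one level of theory to another?

Let us begin with the bonds. C8-C6 has to form and O11-C9 has to break. Read the labels along the chain: O11 sits on the ring carbon C10, and the allyl group runs from O11 through C9 and C7 to its end carbon C6. C8 is a ring carbon next to C10, and the furan ring stands on the other ring carbon next to C10. So the allyl group leaves the oxygen and ends up joined through C6 to C8.

Now the rest of the drawing. C10-O11 rises to a double bond, which gives the carbonyl group of the product. C9-C7 rises to a double bond and C7-C6 drops to a single bond, so the allyl group has swapped its ends. In the ring, C8-C10 and C8-C3 drop to single bonds, and C3-C2 rises to a double bond. C8 now carries a hydrogen and the allyl group.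

As drawn, from left to right, this step is a Claisen-type [3,3]-sigmatropic rearrangement of an allyl vinyl or allyl aryl ether, sulfide or amine.

At the saddle point, six atoms, C8, C10, O11, C9, C7 and C6, form a ring, and its shape is a boat. That saddle point and the minima on both sides were optimised at B3LYP-D3(BJ)/def2-SVP. The other two levels, ωB97M-V/def2-TZVP and ωB97X-D/def2-TZVP, are single points on those geometries.

Three questions are open, then. What does going to each single-point level do to the barrier? How high is the barrier at each level? And what becomes of the reaction energy?

The setting, unless another is named: electronic energy, B3LYP-D3(BJ)/def2-SVP, the gas phase, with a barrier measured from the reactant at its lowest located minimum.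

Take the shifts before the barriers. With B3LYP-D3(BJ)/def2-SVP as the reference, ωB97M-V/def2-TZVP//B3LYP-D3(BJ)/def2-SVP gives a barrier, counted from the reactant at its lowest located minimum, that is 8.2 kcal/mol higher, in electronic energy in the gas phase. Next, with B3LYP-D3(BJ)/def2-SVP as the reference, ωB97X-D/def2-TZVP//B3LYP-D3(BJ)/def2-SVP gives a barrier, counted from the reactant at its lowest located minimum, that is 7.6 kcal/mol higher, in electronic energy in the gas phase.

For the barriers themselves, with the saddle point and the minima on both sides kept as optimised at B3LYP-D3(BJ)/def2-SVP, the barrier in electronic energy above the reactant at its lowest located minimum in the gas phase comes to 34.1 kcal/mol at B3LYP-D3(BJ)/def2-SVP, 42.3 kcal/mol at ωB97M-V/def2-TZVP and 41.7 kcal/mol at ωB97X-D/def2-TZVP.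

Now the two ends of the path. The step from reactant to product carries an 8.1 kcal/mol reaction energy at B3LYP-D3(BJ)/def2-SVP in the gas phase, in electronic energy, between the reactant and the product, each at its lowest located minimum. Next comes a 7.7 kcal/mol reaction energy at ωB97M-V/def2-TZVP//B3LYP-D3(BJ)/def2-SVP in the gas phase, in electronic energy, between the reactant and the product, each at its lowest located minimum. Then comes a 7.1 kcal/mol reaction energy at ωB97X-D/def2-TZVP//B3LYP-D3(BJ)/def2-SVP in the gas phase, in electronic energy, between the reactant and the product, each at its lowest located minimum.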